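The bonds to be broken in `COB(OC)[C:6]1=[CH:9][C@H:10]2[O:4][C:5](=O)[C@:11]1(C(F)(F)F)[CH:1]=[CH:3]2>>O=[C:5]=[O:4].COB(OC)[c:6]1[c:11](C(F)(F)F)[cH:1][cH:3][cH:10][cH:9]1` are C11-C5 and C10-O4. The step drawn here, read from left to right, is a retro-Diels-Alder loss of carbon dioxide from the bicyclic adduct of a 2-pyrone and an alkyne.

What is the starting molecule? It is a bicycle with C10 and C11 as bridgeheads, joined by three bridges of two atoms each. Two of the bridges hold the double bonds C6-C9 and C1-C3. The bridge of O4 and C5 is a lactone, with C5 as its carbonyl carbon and O4 as its ring oxygen.

What sits at the reacting atoms? C11 is a quaternary carbon: it bears the trifluoromethyl group and is bonded to C1, C5 and C6. C10 bears one hydrogen and is bonded to C3, C9 and O4. C6, the neighbour of C11, carries the dimethoxyboryl group.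

What has to be made? No atoms that stood apart are joined; the new bonding lies within bonds already present. O4-C5 rises to a double bond, and C5 leaves with its two oxygens as carbon dioxide. The six carbons C6, C9, C10, C3, C1 and C11 now form a benzene ring. In that ring, C11-C1, C11-C6, C3-C10 and C10-C9 gain double-bond character, and C1-C3 and C6-C9 stop being isolated double bonds. C11 now has the trifluoromethyl group as its one substituent, and C10 has its hydrogen.

On geometries from B3LYP-D3(BJ)/def2-SVP throughout: electronic energies in the gas phase, with barriers from the reactant at its lowest located minimum. From B3LYP/def2-SVP to B3LYP-D3(BJ)/def2-SVP this step's barrier goes from 14.4 kcal/mol to 13.7 kcal/mol: by -0.7 kcal/mol. The 357 steps of its class computed alike show -0.4 kcal/mol in the median for that change, eight of ten between -0.7 kcal/mol and -0.1 kcal/mol: this step lies at the lower edge of that span. The barrier at B3LYP-D3(BJ)/def2-SVP of a next step computed alike is estimated by its barrier at B3LYP/def2-SVP with the class's median added, give or take 0.3 kcal/mol: eight of ten or more of the counted steps lay inside. Taken as it is, this step's barrier at B3LYP/def2-SVP misses the one at B3LYP-D3(BJ)/def2-SVP by 0.7 kcal/mol; the sum with the median, 14.0 kcal/mol, is 0.3 kcal/mol off, within the allowance. This step is one of the 357 steps counted.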